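Start with what sits on the reacting atoms of `COC(=O)c1ccc([C@@H:3]2[CH:8]=[CH:6][CH2:1][S@@:9](=O)[O:4]2)cc1`. C3 carries a hydrogen and the aryl ring with its ester group, and it is bonded to O4 and C8. C1 is a methylene end, bonded to C6 and S9. S9 bears a second oxygen beside O4. The ring as drawn has six atoms: C3, C8, C6, C1, S9 and O4. Now look at the whole change: `COC(=O)c1ccc([C@@H:3]2[CH:8]=[CH:6][CH2:1][S@@:9](=O)[O:4]2)cc1>>COC(=O)c1ccc(/[CH:3]=[CH:8]/[CH:6]=[CH2:1])cc1.O=[S:9]=[O:4]`. As drawn, from left to right, this step is a retro-hetero-Diels-Alder loss of sulfur dioxide from a sultine to a diene.

Which bonds go? C1-S9 and C3-O4 break. C8-C3 and C1-C6 rise to double bonds, C6-C8 drops to a single bond, and O4-S9 gains double-bond character.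

What would you expect from the structures alone? The forecaster reasoned that the aryl ring would take up the charge and radical character developing at C3. It argued that sulfur dioxide would be a very stable fragment and that the sulfinate ester link would be weak. The forecaster concluded that this ring should fall apart readily. And the energy of the whole step? The forecaster reasoned that the two broken sigma bonds would be traded for a new pi bond, a conjugated aryl diene and the strong bonds of sulfur dioxide. It expected the electronic energy to go uphill, since the forward addition of sulfur dioxide to a diene should release only a small amount of energy.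

So how high is the climb? What follows is electronic energy at ωB97M-V/def2-TZVP on geometries from B3LYP-D3(BJ)/def2-SVP in the gas phase wherever nothing else is named, with each barrier counted from the reactant at its lowest located minimum. The calculation gives a 21.3 kcal/mol barrier in electronic energy above the reactant at its lowest located minimum at ωB97M-V/def2-TZVP//B3LYP-D3(BJ)/def2-SVP in the gas phase. The blind forecast of 21.0 kcal/mol for the barrier in electronic energy above the reactant at its lowest located minimum at ωB97M-V/def2-TZVP//B3LYP-D3(BJ)/def2-SVP in the gas phase lies 0.3 kcal/mol under the calculated value and counts as a hit.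

What about the other starting point? You arrive at a 21.3 kcal/mol barrier in electronic energy above the minimum at the reactant end of the path at ωB97M-V/def2-TZVP//B3LYP-D3(BJ)/def2-SVP in the gas phase.

Next, the level of theory. With the saddle point and the minima on both sides kept as optimised at B3LYP-D3(BJ)/def2-SVP, the barrier in electronic energy above the reactant at its lowest located minimum in the gas phase comes to 15.7 kcal/mol at B3LYP-D3(BJ)/def2-SVP, 21.5 kcal/mol at M06-2X/def2-TZVP, 16.3 kcal/mol at PBE0-D3(BJ)/def2-TZVP, 19.4 kcal/mol at ωB97X-D/def2-TZVP and 21.3 kcal/mol at ωB97M-V/def2-TZVP. Now measure each against the level of the geometry. In electronic energy in the gas phase, the change from B3LYP-D3(BJ)/def2-SVP to M06-2X/def2-TZVP//B3LYP-D3(BJ)/def2-SVP raises the barrier, counted from the reactant at its lowest located minimum, by 5.8 kcal/mol. In electronic energy in the gas phase, the change from B3LYP-D3(BJ)/def2-SVP to ωB97X-D/def2-TZVP//B3LYP-D3(BJ)/def2-SVP raises the barrier, counted from the reactant at its lowest located minimum, by 3.7 kcal/mol. In electronic energy in the gas phase, the change from B3LYP-D3(BJ)/def2-SVP to PBE0-D3(BJ)/def2-TZVP//B3LYP-D3(BJ)/def2-SVP moves the barrier, counted from the reactant at its lowest located minimum, by 0.5 kcal/mol, which counts as about the same.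

Last, put a continuum around the molecule. Going from the gas phase to a conductor-like polarizable continuum model of acetonitrile at B3LYP-D3(BJ)/def2-SVP, in electronic energy, moves the barrier, counted from the reactant at its lowest located minimum, by 0.5 kcal/mol, which counts as about the same, and going from the gas phase to the SMD (solvation model based on density) continuum model of acetonitrile at B3LYP-D3(BJ)/def2-SVP, in electronic energy, moves the barrier, counted from the reactant at its lowest located minimum, by 0.5 kcal/mol, which counts as about the same. The second solvent comes next. Going from the gas phase to a conductor-like polarizable continuum model of toluene at B3LYP-D3(BJ)/def2-SVP, in electronic energy, moves the barrier, counted from the reactant at its lowest located minimum, by 0.3 kcal/mol, which counts as about the same, and going from the gas phase to the SMD (solvation model based on density) continuum model of toluene at B3LYP-D3(BJ)/def2-SVP, in electronic energy, moves the barrier, counted from the reactant at its lowest located minimum, by 0.2 kcal/mol, which counts as about the same.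

Where does the step lead? The path ends with a reaction energy of 4.5 kcal/mol in electronic energy between the minima at the two ends of the path at ωB97M-V/def2-TZVP//B3LYP-D3(BJ)/def2-SVP in the gas phase. You also find a reaction energy of 3.8 kcal/mol in electronic energy between the minima at the two ends of the path at B3LYP-D3(BJ)/def2-SVP in the gas phase. The step comes to a reaction energy of 5.9 kcal/mol in electronic energy between the separate, relaxed molecules of the two sides at ωB97M-V/def2-TZVP//B3LYP-D3(BJ)/def2-SVP in the gas phase. The blind forecast of 8.0 kcal/mol for the reaction energy in electronic energy between the separate, relaxed molecules of the two sides at ωB97M-V/def2-TZVP//B3LYP-D3(BJ)/def2-SVP in the gas phase lies 2.1 kcal/mol over the calculated value.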